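Start with what sits on the reacting atoms in `[H]/N=[CH:7]/[N+:9](=[O:8])[C:3]([O-:4])=[CH2:2]>>[H]/N=[CH:7]/[O:4][C:3](=[CH2:2])[N:9]=[O:8]`: an imine carbon hangs on a positively charged nitrogen, and a negatively charged oxygen stands on the neighbouring carbon. What changes in this step is this: a carbon-oxygen bond forms and a carbon-nitrogen bond breaks; the class of this step holds steps that start from one molecule, taken from a public data set and computed anew, that share one pattern of such changes with it. Membership goes by the changing bonds and by which of them share an atom, not by what else the molecule bears; the largest member has 10 non-hydrogen atoms. The starting molecule is an open chain with two formal charges, plus on N9 and minus on O4. C7 bears one hydrogen, a double bond to an imine nitrogen that carries its own hydrogen, and a single bond to N9. N9 has three partners: C7, C3 and O8, the last through a double bond. C3 is bonded to N9 and to O4, and it also bears the methylene end C2 through a double bond. The reacting atoms C7, N9, C3 and O4 form a short chain, with C3 as the link between the nitrogen and the oxygen. The C7-N9 bond breaks and the C7-O4 bond forms, so the imine unit changes partner from N9 to O4. The product carries no formal charges: O4 now bridges C7 and C3, and N9 is the nitrogen of a nitroso group on C3. On geometries from B3LYP-D3(BJ)/def2-SVP throughout: electronic energies in the gas phase, with barriers from the minimum at the reactant end of the path. This step's barrier is 24.1 kcal/mol at B3LYP/def2-SVP and 24.3 kcal/mol at B3LYP-D3(BJ)/def2-SVP: it moves by +0.2 kcal/mol. The class's own record, 145 steps computed alike: a median move of +0.8 kcal/mol, eight of ten from +0.2 kcal/mol to +1.2 kcal/mol: this step lies at the lower edge of that span. What carries over to a next step computed alike is the barrier at B3LYP/def2-SVP plus the class's median, with an allowance of 0.6 kcal/mol, as an estimate of the barrier at B3LYP-D3(BJ)/def2-SVP: in the class itself that held for eight of ten or more of the steps. With nothing added this step's barriers at B3LYP/def2-SVP and at B3LYP-D3(BJ)/def2-SVP lie 0.2 kcal/mol apart; adding the median gives 24.9 kcal/mol and leaves 0.6 kcal/mol: within the allowance; here the barrier at B3LYP/def2-SVP taken as it is lies nearer than the sum. This step is one of the 145 steps counted.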